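`C#[CH:9].C=[C:3](C)[C:6](C)=O>>C#[C:9][C:6](C)=O.C=[CH:3]C` is the first reaction. `C[CH2:1][CH2:13][CH:11]=O>>C[CH3:1].O=[C:11]=[CH2:13]` is the second reaction. Between the swap of a hydrogen for an acetyl group on acetylene and the break-up of butanal into ethane and ketene, which has the higher barrier, and does that answer stay the same from electronic energy to free energy?

Start with the first reaction, atom by atom. Acetylene, `C#[CH:9]`, is two carbons held by a triple bond, with one hydrogen on each. One of those carbons is labelled C9, and its hydrogen is H9. The partner, `C=[C:3](C)[C:6](C)=O`, is what I will call the alkene ketone. C6 is its carbonyl carbon, bearing the oxygen and a methyl group. C3 is the alkene carbon joined to C6; it bears another methyl group and a double bond to an unlabelled methylene end. Four bonds change. C9-H9 breaks and C6-C3 breaks. C3-H9 forms and C6-C9 forms. At the transition state the reacting atoms C9, H9, C3 and C6 make a ring of four atoms. Read as a whole, it is an exchange of partners: the acetyl group, meaning C6 with its oxygen and methyl group, moves from C3 to C9, and H9 moves from C9 to C3. What comes out is `C#[C:9][C:6](C)=O`, which I will call the alkyne ketone, with C6 now on a carbon of the triple bond, and propene, `C=[CH:3]C`, with H9 on C3 where the acetyl group stood. The triple bond, the alkene double bond and the carbonyl group are on both sides of the arrow. In kinds of bond, nothing is new: one carbon-carbon single bond and one carbon-hydrogen bond go, and one of each comes.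

Now the second reaction. Butanal, `C[CH2:1][CH2:13][CH:11]=O`, is a straight chain of four carbons with the aldehyde group at one end. C11 is the aldehyde carbon, bearing the oxygen and H11. C13 is the methylene carbon next to it, bearing H13 and one unnamed hydrogen. C1 is the next methylene along, and the chain ends in the methyl group on C1. Here five bonds form or break. C1-C13 breaks, and the chain comes apart into two pieces of two carbons each. C13-H13 breaks and C1-H13 forms, so H13 crosses from C13 to C1. C11-H11 breaks and C13-H11 forms, so H11 crosses from C11 to C13. C13-C11 rises to a double bond. One product is ethane, `C[CH3:1]`: C1 with its methyl group, now carrying the former H13. The other is ketene, `[CH2:13]=[C:11]=O`: C11 has double bonds to C13 and to the oxygen and bears no hydrogen at all, and C13 bears the former H11 and the hydrogen it had kept. The aldehyde group is gone, and a carbon with two double bonds stands in its place.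

Side by side, the drawings share a few things. Both reactions end with two molecules. Both cut one carbon-carbon single bond, and in both the oxygen stays on the carbon that bore it. They part in much else. The first reaction makes a new carbon-carbon bond, and the second reaction makes none. The first reaction moves one hydrogen, and the second reaction moves two. A triple bond stands on both sides of the first reaction and on neither side of the second reaction. The first reaction ends with the same count of each kind of bond it began with, and the second reaction ends with one carbon-carbon single bond turned into a double bond. In the first reaction the oxygen-bearing carbon changes its neighbour, and in the second reaction it keeps its neighbour and gives up its hydrogen.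

Next the left-hand sides and the atoms on the move: two molecules go into the first reaction, one into the second reaction; in both a hydrogen is among the atoms whose bonds form or break.

All barriers here stand at ωB97M-V/def2-TZVP on geometries from B3LYP-D3(BJ)/def2-SVP in the gas phase; the first reaction's barriers are counted from the separated molecules, the second's from the minimum at the reactant end of the path. A frequency calculation at B3LYP-D3(BJ)/def2-SVP gives the zero-point and thermal terms; the temperature is 298.15 K.

From electronic energy to free energy, the first reaction's barrier in kcal/mol reads 84.6 (electronic energy), 82.0 (zero-point energy added), 81.7 (enthalpy), 91.1 (free energy, harmonic, 1 atm), 89.6 (free energy, low modes after Grimme, 1 M).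

From electronic energy to free energy, the second reaction's barrier in kcal/mol reads 92.9 (electronic energy), 87.3 (zero-point energy added), 87.9 (enthalpy), 86.3 (free energy, harmonic, 1 atm), 86.6 (free energy, low modes after Grimme, 1 M).

From 1 atm to 1 M: the first reaction's free-energy barrier, in which two molecules become one saddle point, falls by 1.9 kcal/mol at 298.15 K (RT ln 24.46); the second reaction's, in which one species goes in, stays as it is. The low modes' treatment after Grimme moves the first reaction's barrier by +0.4 and the second's by +0.3 kcal/mol in the last step, apart from the standard state.

Setting the swap on acetylene beside the break-up of butanal, in electronic energy the second reaction's barrier is the higher by 8.3 kcal/mol; in free energy (low modes after Grimme, 1 M) the first reaction's is, by 3.0 kcal/mol: the order has turned round. Two separate molecules stand at the start of the swap, and one chain stands at the start of the break-up. Step by step, the first reaction's barrier less the second's changes by +3.0 with zero-point energy, by -0.9 on the way to enthalpy, by +11.0 on the way to free energy and by -1.8 kcal/mol in the last step: together +11.3 kcal/mol, from -8.3 kcal/mol in electronic energy to +3.0 kcal/mol in free energy (low modes after Grimme, 1 M). The largest of the four parts is that of the step to free energy; the step to free energy and the last step pull against each other.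

With acetylene and the alkene ketone on one side and butanal on the other, going from enthalpy to free energy (harmonic, 1 atm) moves the first reaction's barrier by +9.4 and the second reaction's by -1.6 kcal/mol: the first reaction's step is the higher by 11.0 kcal/mol.

At the saddle point of the swap, acetylene and the alkene ketone are one structure, the ring of four atoms joining them. The first reaction's step from enthalpy to free energy (harmonic, 1 atm), +9.4 kcal/mol, by its parts: +10.4 from translation, +2.6 from rotation, -3.6 kcal/mol from vibrations. Butanal starts out alone and is still one structure at its saddle point. The second reaction's step from enthalpy to free energy (harmonic, 1 atm), -1.6 kcal/mol, by its parts: 0.0 from translation, -0.2 from rotation, -1.4 kcal/mol from vibrations.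

Read across both drawings, translation and rotation, the motion of whole molecules, move the first reaction's barrier by +13.0 and the second reaction's by -0.2 kcal/mol: in the first reaction the vibrations give back a part of what the lost motion costs.

Our pair has one reaction from acetylene and the alkene ketone and one from butanal alone: the step from enthalpy to free energy is the higher for the reaction from two molecules, as in 100 of 100 pairs of this kind.

At the saddle point the two partners are one structure: what were free motions of two whole molecules are vibrations of one; that costs entropy, and so free energy at 298.15 K.

Reaction by reaction, the step that moves the barrier most is the step from enthalpy to free energy (harmonic, 1 atm) in the first reaction (+9.4 kcal/mol) and the step from electronic energy to electronic energy with zero-point energy in the second (-5.6 kcal/mol).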